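`C[C:2]1=[CH:9][CH2:8][S:5](=O)(=O)[CH2:1][CH:3]=[C:6]1C(=O)C(F)(F)F`

A: Start at the sulfur. S5 carries two oxygens and stands between two methylene carbons, C1 and C8. C1 is joined to C3, which is double-bonded to C6, and C8 is joined to C9, which is double-bonded to C2. C2 bears a methyl group and C6 bears a trifluoroacetyl group. The ring is seven-membered. The step as drawn is `C[C:2]1=[CH:9][CH2:8][S:5](=O)(=O)[CH2:1][CH:3]=[C:6]1C(=O)C(F)(F)F>>C/[C:2]([CH:9]=[CH2:8])=[C:6](\C(=O)C(F)(F)F)[CH:3]=[CH2:1].O=[S:5]=O`.

B: What class of step is that?

A: The step drawn here, read from left to right, is a cheletropic loss of sulfur dioxide from a 2,7-dihydrothiepine 1,1-dioxide to a hexa-1,3,5-triene whose middle double bond is cis along the chain. In the triene that forms, the chain runs cis through the middle double bond, so the two other groups on that bond, one of them a methyl group, stand cis to each other; whether the bond is labelled E or Z depends only on the priority ranks of its groups.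

B: Walk me through the bonds.

A: C1-S5 breaks and C8-S5 breaks, and sulfur leaves with its two oxygens. C8-C9 rises to a double bond. C3-C1 rises to a double bond. C2-C6 rises to a double bond. C9-C2 drops to a single bond. C6-C3 drops to a single bond.

B: What would one expect from the structures alone?

A: The forecaster pictured both carbon-sulfur bonds breaking in one motion. The forecaster reasoned that the ring would offer no large release of energy to pull the barrier down. The forecaster thought that the trifluoroacetyl group would extend conjugation and stabilize the developing triene at the transition state. It expected a barrier somewhat lowered by that group.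

B: And the energy of the whole reaction?

A: The forecaster argued that the conjugated triene and the stable sulfur dioxide would be the driving force, and that breaking two carbon-sulfur bonds would offset them. It expected a reaction uphill in electronic energy.

B: Then let us have the barrier. What are we counting?

A: Fix the terms first: unless something else is named, an energy here is an electronic energy at ωB97M-V/def2-TZVP on geometries from B3LYP-D3(BJ)/def2-SVP in the gas phase, and a barrier is counted from the reactant at its lowest located minimum. On those terms the calculation gives a 39.5 kcal/mol barrier in electronic energy above the reactant at its lowest located minimum at ωB97M-V/def2-TZVP//B3LYP-D3(BJ)/def2-SVP in the gas phase. The blind forecast of 31.0 kcal/mol for the barrier in electronic energy above the reactant at its lowest located minimum at ωB97M-V/def2-TZVP//B3LYP-D3(BJ)/def2-SVP in the gas phase lies 8.5 kcal/mol under the calculated value.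

B: That is the bare electronic energy. What do the other kinds of energy give for the same saddle point?

A: Next comes a 36.6 kcal/mol barrier in electronic energy with zero-point energy above the reactant at its lowest located minimum at ωB97M-V/def2-TZVP//B3LYP-D3(BJ)/def2-SVP in the gas phase. Then comes a 37.2 kcal/mol barrier in enthalpy above the reactant at its lowest located minimum at ωB97M-V/def2-TZVP//B3LYP-D3(BJ)/def2-SVP in the gas phase. The free energy brings a 35.1 kcal/mol barrier in free energy (harmonic, 1 atm) above the reactant at its lowest located minimum at ωB97M-V/def2-TZVP//B3LYP-D3(BJ)/def2-SVP in the gas phase. The low modes, handled apart, give a 35.6 kcal/mol barrier in free energy (low modes after Grimme, 1 atm) above the reactant at its lowest located minimum at ωB97M-V/def2-TZVP//B3LYP-D3(BJ)/def2-SVP in the gas phase.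

B: And the standard state?

A: The standard state of a free energy says at what pressure or concentration each species is counted, and a dissolved species is referred to a fixed concentration, with no gas pressure involved. Counted that way, the calculation has a 35.1 kcal/mol barrier in free energy (harmonic, 1 M) above the reactant at its lowest located minimum at ωB97M-V/def2-TZVP//B3LYP-D3(BJ)/def2-SVP in the gas phase. With the low modes handled apart, it has a 35.6 kcal/mol barrier in free energy (low modes after Grimme, 1 M) above the reactant at its lowest located minimum at ωB97M-V/def2-TZVP//B3LYP-D3(BJ)/def2-SVP in the gas phase.

B: Now keep the geometries and change the functional.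

A: The barrier in electronic energy above the reactant at its lowest located minimum in the gas phase, always with the saddle point and the minima on both sides as optimised at B3LYP-D3(BJ)/def2-SVP, comes to 22.5 kcal/mol at B3LYP-D3(BJ)/def2-SVP, 36.8 kcal/mol at M06-2X/def2-TZVP, 37.0 kcal/mol at PBE0-D3(BJ)/def2-TZVP, 33.1 kcal/mol at ωB97X-D/def2-SVP and 39.5 kcal/mol at ωB97M-V/def2-TZVP.

B: How does each compare with the level that made the geometries?

A: In electronic energy in the gas phase, the change from B3LYP-D3(BJ)/def2-SVP to M06-2X/def2-TZVP//B3LYP-D3(BJ)/def2-SVP raises the barrier, counted from the reactant at its lowest located minimum, by 14.3 kcal/mol. For the next functional, in electronic energy in the gas phase, the change from B3LYP-D3(BJ)/def2-SVP to PBE0-D3(BJ)/def2-TZVP//B3LYP-D3(BJ)/def2-SVP raises the barrier, counted from the reactant at its lowest located minimum, by 14.5 kcal/mol. The third case is the smaller basis: in electronic energy in the gas phase, the change from B3LYP-D3(BJ)/def2-SVP to ωB97X-D/def2-SVP//B3LYP-D3(BJ)/def2-SVP raises the barrier, counted from the reactant at its lowest located minimum, by 10.6 kcal/mol.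

B: Where does the step lead?

A: The path ends with a reaction energy of 25.0 kcal/mol in electronic energy between the minima at the two ends of the path at ωB97M-V/def2-TZVP//B3LYP-D3(BJ)/def2-SVP in the gas phase. The calculation also has a reaction energy of 15.7 kcal/mol in electronic energy between the minima at the two ends of the path at B3LYP-D3(BJ)/def2-SVP in the gas phase. The two sides show a reaction energy of 25.1 kcal/mol in electronic energy between the separate, relaxed molecules of the two sides at ωB97M-V/def2-TZVP//B3LYP-D3(BJ)/def2-SVP in the gas phase. The blind forecast of 7.0 kcal/mol for the reaction energy in electronic energy between the separate, relaxed molecules of the two sides at ωB97M-V/def2-TZVP//B3LYP-D3(BJ)/def2-SVP in the gas phase lies 18.1 kcal/mol under the calculated value.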